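`C[C@@:1]1(C(F)(F)F)[CH2:3][C:4](=O)[O:8]1`

A methyl group and a trifluoromethyl group sit on C1, which also carries the ring oxygen O8 and the methylene carbon C3: `C[C@@:1]1(C(F)(F)F)[CH2:3][C:4](=O)[O:8]1>>C[C:1](C(F)(F)F)=[CH2:3].O=[C:4]=[O:8]`. As drawn, from left to right, this step is a loss of carbon dioxide from a beta-lactone ([2+2] cycloreversion to an alkene).

The reactant is a four-membered ring of C1, C3, C4 and O8. C4 is the carbonyl carbon of this ring: it bears a doubly bonded oxygen outside the ring and single bonds to C3 and O8. C3 carries two hydrogens and stands between C1 and C4. C1 has no hydrogen and is a stereocentre as drawn. Two bonds break, C3-C4 and C1-O8, and these two share no atom. C3-C1 rises to a double bond, with C3 as the methylene end of the alkene and C1 as the end that holds the methyl and trifluoromethyl groups. O8-C4 rises to a double bond, and C4 with its two oxygens becomes carbon dioxide. The stereocentre at C1 is gone in the alkene, where that carbon has three neighbours. No atom in the drawing carries a formal charge.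

The structures are the gas-phase ones throughout, and a solvent model is laid on them in single-point calculations; every barrier is taken from the reactant at its lowest located minimum; all barriers rest on electronic energies from B3LYP-D3(BJ)/def2-SVP. This step's barrier stands at 40.0 kcal/mol in the gas phase and at 39.3 kcal/mol in a conductor-like polarizable continuum model of toluene: a change of -0.7 kcal/mol. Among the steps counted for the class, 172 in all, a median shift of -2.1 kcal/mol is found, and a span of -3.5 kcal/mol to -0.3 kcal/mol for eight of ten; this step belongs to those counted and lies within that span. Where a further step of this class comes in, the estimate of the barrier in the conductor-like model of toluene is the value in the gas phase less 2.1 kcal/mol, the margin being 1.8 kcal/mol, the span's greatest distance from the median; the margin speaks of the shift alone and leaves open whether the continuum model is right; more than half of the median shift is margin here (1.8 kcal/mol of 2.1 kcal/mol): the direction carries to a further step, the size much less so. Carried out on this step, the rule gives 40.0 kcal/mol less 2.1 kcal/mol, that is 37.9 kcal/mol; the barrier computed in the conductor-like model of toluene is 39.3 kcal/mol, so that 1.4 kcal/mol lies between the two, inside the margin; with nothing taken off the gap would be 0.7 kcal/mol: on this step the rule does worse than leaving the barrier as it is.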